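The drawn reaction is `C/[CH:3]=[CH:7]/[CH:2]=[CH:8]/Cl.c1cncc(C[CH:6]=[O:1])c1>>C[C@H:3]1[CH:7]=[CH:2][C@@H:8](Cl)[O:1][C@@H:6]1Cc1cccnc1`. The methyl group sits on C3 and the chlorine sits on C8, at the two ends of the four-carbon chain C3, C7, C2, C8. C6 is the aldehyde carbon, O1 is its oxygen, and a methylene joins C6 to the pyridine ring.

The step drawn here, read from left to right, is a hetero-Diels-Alder reaction of a diene with a heterodienophile.

Two bonds form, C3-C6 and C8-O1, and these close a ring of six atoms with O1 in it. C7-C2 rises to a double bond. C3-C7 and C2-C8 each drop to a single bond, and C6-O1 drops to a single bond as well. The transition state on this path is exo.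

What barrier and what driving force do those structures suggest? The forecaster reasoned that neither partner was activated in the usual sense. It thought the chain on C6 would make the carbonyl a slightly poorer acceptor. The methyl group on C3 should help a little as a weak donor. The forecaster concluded that so plain an aldehyde and diene would react reluctantly. The forecaster reasoned that swapping pi bonds for sigma bonds would release energy. It judged that the strong carbonyl pi bond would leave less driving force than an all-carbon case would. Chlorine next to the ring oxygen should add some extra stabilization.

Energies are given in electronic energy at ωB97M-V/def2-TZVP//B3LYP-D3(BJ)/def2-SVP in the gas phase and a barrier is counted from the separated molecules, unless something else is named.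

The calculation gives a barrier of 23.8 kcal/mol in electronic energy above the separated molecules at ωB97M-V/def2-TZVP//B3LYP-D3(BJ)/def2-SVP in the gas phase. For the height of the climb, the blind forecast of 27.0 kcal/mol for the barrier in electronic energy above the separated molecules at ωB97M-V/def2-TZVP//B3LYP-D3(BJ)/def2-SVP in the gas phase proved 3.2 kcal/mol too high.

Now keep the geometries and change only the method. On the geometries optimised at B3LYP-D3(BJ)/def2-SVP, the saddle point's and those of the minima on both sides, the barrier in electronic energy above the separated molecules in the gas phase comes to 18.2 kcal/mol at B3LYP-D3(BJ)/def2-SVP, 20.6 kcal/mol at M06-2X/6-31G(d), 16.5 kcal/mol at PBE0-D3(BJ)/def2-SVP, 21.9 kcal/mol at ωB97X-D/def2-SVP and 23.8 kcal/mol at ωB97M-V/def2-TZVP.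

Then the shifts, one at a time. With B3LYP-D3(BJ)/def2-SVP as the reference, M06-2X/6-31G(d)//B3LYP-D3(BJ)/def2-SVP gives a barrier, counted from the separated molecules, that is 2.4 kcal/mol higher, in electronic energy in the gas phase. Likewise, with B3LYP-D3(BJ)/def2-SVP as the reference, PBE0-D3(BJ)/def2-SVP//B3LYP-D3(BJ)/def2-SVP gives a barrier, counted from the separated molecules, that is 1.7 kcal/mol lower, in electronic energy in the gas phase. And with B3LYP-D3(BJ)/def2-SVP as the reference, ωB97X-D/def2-SVP//B3LYP-D3(BJ)/def2-SVP gives a barrier, counted from the separated molecules, that is 3.7 kcal/mol higher, in electronic energy in the gas phase.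

That leaves where the step leads. The step delivers a -25.4 kcal/mol reaction energy in electronic energy between the minima at the two ends of the path at B3LYP-D3(BJ)/def2-SVP in the gas phase. The path shows a -28.1 kcal/mol reaction energy in electronic energy between the minima at the two ends of the path at ωB97M-V/def2-TZVP//B3LYP-D3(BJ)/def2-SVP in the gas phase. The two sides give a -32.6 kcal/mol reaction energy in electronic energy between the separate, relaxed molecules of the two sides at ωB97M-V/def2-TZVP//B3LYP-D3(BJ)/def2-SVP in the gas phase. The blind forecast of -18.0 kcal/mol for the reaction energy in electronic energy between the separate, relaxed molecules of the two sides at ωB97M-V/def2-TZVP//B3LYP-D3(BJ)/def2-SVP in the gas phase proved 14.6 kcal/mol too high.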